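Start with the groups on the left of this reaction, and keep your eye on the reactant: `C[C:8]1=[C:6](c2cccc(Cl)c2)[C@H:1]2CC[C@@H:7]1[C:9]2=[O:3]>>C[C:8]1=[CH:7]CC[CH:1]=[C:6]1c1cccc(Cl)c1.[C-:9]#[O+:3]`. C8 carries a methyl group, and C6 carries a chlorophenyl ring with its chlorine in the meta position. A double bond joins these two carbons. C6 is bonded to C1, C8 is bonded to C7, and C1 and C7 each carry one hydrogen. What links C1 and C7 to each other? You can trace two routes. One is a pair of methylene groups. The other is a single carbon, C9, which bears the oxygen O3 as a ketone. So the skeleton is a six-membered carbon ring with a one-carbon bridge across it, and that bridge is a carbonyl group.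

Now look at the right-hand side. What has happened to the bridge? It has left as carbon monoxide, `[C-:9]#[O+:3]`, and the ring stays behind as the diene `C[C:8]1=[CH:7]CC[CH:1]=[C:6]1c1cccc(Cl)c1`. Which bonds must go? You can count two: C1-C9 and C7-C9 break. Does any new bond form? None does, and the rest is a change of bond order along the ring. C1-C6 rises to a double bond, and C8-C7 rises to a double bond as well. C6-C8 drops to a single bond. In the leaving fragment, C9-O3 rises to a triple bond. Where do the groups end up? The chlorophenyl ring stays on C6 and the methyl group stays on C8, so these two are the inner carbons of the diene, and C1 and C7 are its outer carbons.

No structure was relaxed in a solvent: each number there rests on single points at the gas-phase geometries and is set against the gas phase; energies are electronic, at B3LYP-D3(BJ)/def2-SVP, the barrier counted from the minimum at the reactant end of the path; 0.5 kcal/mol or less counts as about the same. For the departure of the bridge, the calculation finds a barrier of 36.0 kcal/mol in the gas phase. Both bonds that break run to C9, the carbonyl carbon. With the conductor-like model, acetonitrile raises the barrier by 2.1 kcal/mol; toluene raises it by 1.1 kcal/mol. With SMD, acetonitrile raises the barrier by 3.2 kcal/mol; toluene raises it by 2.4 kcal/mol. The two continuum models part most for toluene: SMD gives a barrier 1.3 kcal/mol higher than the conductor-like model. By charge is meant the IAO charge. The labelled atoms are the ring carbons C1, C6, C7 and C8, the bridge carbon C9 and its oxygen O3: C1-C9 and C7-C9 break, C1-C6 and C8-C7 rise to double bonds, C6-C8 drops to a single bond and C9-O3 rises to a triple bond. At the transition state the labelled atoms bear 0.44 e less charge, signs aside, than at the reactant end of the path. In every 100 steps computed alike whose labelled atoms bear over 0.10 e less charge, signs aside, at the transition state, acetonitrile in the conductor-like model lowers the barrier in 31, raises it in 34 and leaves it about the same in 35: this step belongs to the 34 with the higher barrier; in SMD acetonitrile raises this step's barrier.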